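Student: Which number do I quote as the barrier of this step?

Tutor: One saddle point can carry several correct numbers, so let us take them in turn and start with the drawing. The step as drawn runs `C[N+:4](C)([CH2-:8])[CH2:3][C@@H:5](C)C1CC1>>C[N:4](C)[CH3:8].C[C:5](C1CC1)=[CH2:3]`. On the left, N4 carries the formal positive charge and holds two methyl groups, C3 and C8. C8 is a methylene end with the formal negative charge. C3 is a methylene group joined to C5, and C5 bears a methyl group, a three-membered ring and H5. Walk along the chain from C8: N4, then C3, then C5, then H5.

On the right, C8 holds the former H5 as a new bond, and N4 stands neutral with its three carbon groups. H5-C8 forms. H5-C5 breaks. C3-N4 breaks. C5-C3 rises to a double bond.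

The step drawn here, read from left to right, is an alpha',beta elimination of a free ammonium ylide over five centres, the ylide carbon taking the beta hydrogen, giving an alkene and a tertiary amine.

Three questions are open now. How high does the saddle point stand? From where do we count it? What do other levels give for the same structures?

Energies are given in electronic energy at ωB97M-V/def2-TZVP//B3LYP-D3(BJ)/def2-SVP in the gas phase and a barrier is counted from the reactant at its lowest located minimum, unless something else is named. For this step the calculation finds a barrier that comes to 14.6 kcal/mol in electronic energy above the reactant at its lowest located minimum at ωB97M-V/def2-TZVP//B3LYP-D3(BJ)/def2-SVP in the gas phase.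

Now the starting point. The minimum that the path itself reaches at its reactant end is a starting point of its own. The same saddle point then carries a barrier that comes to 12.7 kcal/mol in electronic energy above the minimum at the reactant end of the path at ωB97M-V/def2-TZVP//B3LYP-D3(BJ)/def2-SVP in the gas phase.

Next, keep the structures and change the level. With the saddle point and the minima on both sides kept as optimised at B3LYP-D3(BJ)/def2-SVP, the barrier in electronic energy above the reactant at its lowest located minimum in the gas phase comes to 6.8 kcal/mol at B3LYP-D3(BJ)/def2-SVP, 7.5 kcal/mol at B3LYP-D3(BJ)/6-31G(d), 9.6 kcal/mol at PBE0-D3(BJ)/def2-TZVP and 14.6 kcal/mol at ωB97M-V/def2-TZVP.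

How does each value stand beside the one from the level of the geometry? Begin with the other basis set. Going from B3LYP-D3(BJ)/def2-SVP to B3LYP-D3(BJ)/6-31G(d)//B3LYP-D3(BJ)/def2-SVP, in electronic energy in the gas phase, moves the barrier, counted from the reactant at its lowest located minimum, by 0.7 kcal/mol: the two values count as about the same.

Then take the other functional with its own basis set. Going from B3LYP-D3(BJ)/def2-SVP to PBE0-D3(BJ)/def2-TZVP//B3LYP-D3(BJ)/def2-SVP, in electronic energy in the gas phase, raises the barrier, counted from the reactant at its lowest located minimum, by 2.8 kcal/mol.

Where does the step lead? It ends at the amine `CN(C)C` and the alkene `C=C(C)C1CC1`.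

The step has a reaction energy that comes to -45.5 kcal/mol in electronic energy between the minima at the two ends of the path at ωB97M-V/def2-TZVP//B3LYP-D3(BJ)/def2-SVP in the gas phase.

It has a reaction energy that comes to -50.9 kcal/mol in electronic energy between the minima at the two ends of the path at B3LYP-D3(BJ)/def2-SVP in the gas phase.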